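How high is the barrier for the benzene ring on this molecule to turn through the plane of its neighbour? Take the drawing first, and the number will come at the end.

`[CH3:2][c:1]1[c:9](-[c:6]2[n:7]n3c(c(cc3C)C(CC)CC)c[c:5]2[CH3:3])[cH:4]c(c(C)c1)C`

A five-membered ring and a six-membered ring share a bond between a carbon and a nitrogen, and N7 is bonded to that shared nitrogen. The five-membered ring carries a methyl group and a branched pentyl group. The six-membered ring holds C5, C6 and N7, and C6 carries a benzene ring through C9. That benzene ring has methyl groups of its own, two of them on neighbouring carbons away from C9.

The neural network potential OrbMol v2 supplied both geometries and energies.

The benzene ring swings about C9-C6, carrying C1 and C4 with it, while C5 and N7 stay on the other ring.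

The step is a biaryl-type turn through the plane.

Of the four atoms beside the axis, C4 bears a hydrogen, C1 bears a methyl group, N7 is bare and C5 bears a methyl group.

Four questions stay open on paper. Which atoms meet as the rings pass? Do the two rings reach one plane? How near do the passing atoms come? What does the passage cost?

A second flat form, C1 beside C5, was left out.

At the saddle point C1 faces N7 and C4 faces C5. At the transition state the angle between the two ring planes comes to 0°; it is about 75° in the form it leaves and about 70° in the form it reaches. Where C1 passes N7, the nearest approach is H2···N7 at 2.47 Å. Where C4 passes C5, the nearest approach is H4···H3 at 1.94 Å. In the form it leaves C9-C6 is 1.49 Å, at the saddle point 1.51 Å, in the form it reaches 1.49 Å.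

Counting starts at the first minimum, with gas-phase electronic energy, if nothing else is said.

The turn takes a climb of 10.6 kcal/mol in electronic energy to the saddle point and meets a barrier of 13.5 kcal/mol in free energy at 298 K, low modes treated after Grimme.

One starting conformer stands behind the barrier.

End minus start is 0.1 kcal/mol in electronic energy, too little to call one the lower.

The potential was trained to match ωB97M-V in def2-TZVPD.

In free energy at 298 K the end lies at 0.5 kcal/mol against the start.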